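Which bonds change in `C[C:9]([CH3:6])=[CH:1]/[CH:8]=[N:3]/c1cccc(Br)c1>>C[C:9](=[CH2:6])/[CH:1]=[CH:8]\[NH:3]c1cccc(Br)c1`, and how high is the barrier of this step? The bond H6-N3 has to form and the bond H6-C6 has to break. The step drawn here, read from left to right, is a [1,5] sigmatropic shift of hydrogen from a methyl group, cis to the imine carbon and facing the lone pair of nitrogen, to the nitrogen of a 1-azadiene, giving a dienamine. In the azadiene, N3 is joined by a double bond to C8 and by a single bond to a phenyl ring, which bears bromine meta to N3 and stands trans to C1 across that double bond. C8 bears one hydrogen and is joined by a single bond to C1. C1 bears one hydrogen and is joined by a double bond to C9. C9 carries two methyl groups; C6 is the carbon of one of them and holds H6 and two other hydrogens. C6-C9 rises to a double bond, and C9-C1 drops to a single bond. C1-C8 rises to a double bond, with C9 and N3 cis across it, and C8-N3 drops to a single bond. In the dienamine, N3 bears the former H6, and C6 is a methylene end on C9. Counted from the reactant at its lowest located minimum: electronic energies, gas phase, geometries from B3LYP-D3(BJ)/def2-SVP throughout. The barrier of this step: 26.4 kcal/mol at B3LYP-D3(BJ)/def2-SVP; 30.8 kcal/mol at ωB97M-V/def2-TZVP; the move, +4.4 kcal/mol. In its class 193 steps are computed alike, median move +4.1 kcal/mol; eight of ten moves range from +3.4 kcal/mol to +4.7 kcal/mol: this step lies inside that span. Take the barrier at B3LYP-D3(BJ)/def2-SVP of a next step computed alike and add the median of its class; the barrier at ωB97M-V/def2-TZVP should lie within 0.7 kcal/mol of that: eight of ten or more of the counted steps lay inside. Left as it stands, this step's 26.4 kcal/mol at B3LYP-D3(BJ)/def2-SVP lies 4.4 kcal/mol from its barrier at ωB97M-V/def2-TZVP; once the median is added the distance is 0.3 kcal/mol (the sum: 30.5 kcal/mol): within the allowance. This step belongs to the 193 steps counted.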